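Let us look at the groups around the reacting atoms in what we have on the board: `C[CH2:3][OH:7].FC(F)(F)[C:9](c1ccco1)=[O:1]>>C[CH:3]=[O:7].FC(F)(F)[C@H:9](c1ccco1)[OH:1]`. In the alcohol, C3 carries a methyl group, H3 and O7, and O7 carries H7. In its partner, C9 carries a trifluoromethyl group and a furan ring, and it is double-bonded to O1. Reading across the arrow, H3 has to travel from C3 to C9, and H7 from O7 to O1. H3-C9 and H7-O1 form, while H3-C3 and O7-H7 break. C9-O1 drops to a single bond and C3-O7 rises to a double bond.

The step drawn here, read from left to right, is an uncatalysed transfer of two hydrogens from an alcohol to a carbonyl group.

What we want to pin down is the height of the saddle point of this step. Which kind of energy do we quote, and from which starting point do we count? Let us take these questions one at a time.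

We need a convention to begin with: the level is ωB97M-V/def2-TZVP//B3LYP-D3(BJ)/def2-SVP in the gas phase, the energies are given in electronic energy and a barrier is counted from the separated molecules, unless something else is named. The calculation finds a barrier of 26.4 kcal/mol above the separated molecules, in electronic energy at ωB97M-V/def2-TZVP//B3LYP-D3(BJ)/def2-SVP in the gas phase.

Now we bring in the vibrations, starting with zero-point energy. Our number is now a barrier of 22.9 kcal/mol above the separated molecules, in electronic energy with zero-point energy at ωB97M-V/def2-TZVP//B3LYP-D3(BJ)/def2-SVP in the gas phase. Turning to enthalpy, we arrive at a barrier of 22.3 kcal/mol above the separated molecules, in enthalpy at ωB97M-V/def2-TZVP//B3LYP-D3(BJ)/def2-SVP in the gas phase. Free energy is next, and here we have a barrier of 35.0 kcal/mol above the separated molecules, in free energy (harmonic, 1 atm) at ωB97M-V/def2-TZVP//B3LYP-D3(BJ)/def2-SVP in the gas phase. Going from electronic energy to free energy (harmonic, 1 atm) at B3LYP-D3(BJ)/def2-SVP in the gas phase raises the barrier, counted from the separated molecules, by 8.6 kcal/mol.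

The low modes deserve a word. The treatment after Grimme gives each vibration an entropy between that of a harmonic oscillator and that of a free rotor, closer to the rotor the softer the vibration, while zero-point energy and enthalpy stay harmonic. With it we reach a barrier of 35.9 kcal/mol above the separated molecules, in free energy (low modes after Grimme, 1 atm) at ωB97M-V/def2-TZVP//B3LYP-D3(BJ)/def2-SVP in the gas phase.

The standard state remains. Taking the other one, we have a barrier of 33.1 kcal/mol above the separated molecules, in free energy (harmonic, 1 M) at ωB97M-V/def2-TZVP//B3LYP-D3(BJ)/def2-SVP in the gas phase. Applying the low-mode treatment as well gives a barrier of 34.0 kcal/mol above the separated molecules, in free energy (low modes after Grimme, 1 M) at ωB97M-V/def2-TZVP//B3LYP-D3(BJ)/def2-SVP in the gas phase.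

Now the starting point of the count. So far our zero has been the separated molecules. Moving to the other zero, the calculation reports a barrier of 31.3 kcal/mol above the complex of the two partners, in electronic energy at ωB97M-V/def2-TZVP//B3LYP-D3(BJ)/def2-SVP in the gas phase. The free-energy counterpart is a barrier of 28.7 kcal/mol above the complex of the two partners, in free energy (harmonic, 1 atm) at ωB97M-V/def2-TZVP//B3LYP-D3(BJ)/def2-SVP in the gas phase. The low-mode treatment brings a barrier of 28.1 kcal/mol above the complex of the two partners, in free energy (low modes after Grimme, 1 atm) at ωB97M-V/def2-TZVP//B3LYP-D3(BJ)/def2-SVP in the gas phase.

How far apart do the two zeros lie? Counted from the complex of the two partners the barrier in electronic energy at B3LYP-D3(BJ)/def2-SVP in the gas phase is 8.7 kcal/mol higher than counted from the separated molecules. One caution: in a basis of this size each partner borrows the other's basis functions once the two are close, which lowers the complex and the transition state by a few kcal/mol against the separated molecules (basis-set superposition).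

Where does the step lead? The path shows a -3.7 kcal/mol reaction energy between the minima at the two ends of the path, in electronic energy at B3LYP-D3(BJ)/def2-SVP in the gas phase. The step has a -6.0 kcal/mol reaction energy between the minima at the two ends of the path, in electronic energy at ωB97M-V/def2-TZVP//B3LYP-D3(BJ)/def2-SVP in the gas phase.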